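The question asks which bonds change in the following step and how high its barrier stands: `C[C:4]1=[C:9](C=O)[C@@:11]2(C(F)(F)F)[C:7](=O)[O:1][C@@H:5]1[CH:8]=[CH:6]2>>O=[C:7]=[O:1].C[c:4]1[cH:5][cH:8][cH:6][c:11](C(F)(F)F)[c:9]1C=O`.

C11 carries the trifluoromethyl group and C5 carries a single hydrogen, and these two carbons are the bridgeheads of a bicyclic lactone. Three bridges of two atoms each join them. One bridge is the pair C9 and C4, linked by a double bond, with the formyl group on C9 and the methyl group on C4. C9 is bonded to C11 and C4 is bonded to C5, so the formyl group stands next to the carbon with the trifluoromethyl group. Another bridge is the pair C6 and C8, also linked by a double bond and bearing hydrogens alone. The third bridge is the lactone link: C7, a carbonyl carbon bonded to C11, and O1, the ring oxygen bonded to C5.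

Any two bridges make a ring of six atoms with the bridgeheads. The all-carbon ring runs C11, C9, C4, C5, C8, C6 and holds two double bonds, and C11 and C5 are its two saturated atoms. The lactone bridge is what keeps these two atoms saturated. C11-C7 breaks and C5-O1 breaks, and C7 and O1 depart with the carbonyl oxygen as `O=[C:7]=[O:1]`. O1-C7 rises to a double bond. The six carbons that stay behind make up the ring of `C[c:4]1[cH:5][cH:8][cH:6][c:11](C(F)(F)F)[c:9]1C=O`, in which the formyl group on C9 stands between the methyl group on C4 and the trifluoromethyl group on C11, while C5, C8 and C6 each bear a hydrogen.

Energies are electronic, at B3LYP-D3(BJ)/def2-SVP; the barrier is counted from the minimum at the reactant end of the path; each number in a solvent rests on single points at the gas-phase geometries and is set against the gas phase; 0.5 kcal/mol or less counts as about the same.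

The calculation gives this step a barrier of 17.2 kcal/mol in the gas phase.

In the conductor-like model acetonitrile lowers the barrier by 0.3 kcal/mol and toluene lowers it by 0.1 kcal/mol: both count as about the same as in the gas phase.

In SMD acetonitrile lowers the barrier by 0.2 kcal/mol and toluene lowers it by 0.1 kcal/mol: both count as about the same as in the gas phase.

The conductor-like model and SMD lie within 0.5 kcal/mol of each other in the barrier, for each solvent.

The charges are IAO charges.

The labelled atoms are the six ring carbons C4, C5, C6, C8, C9 and C11 and the lactone atoms C7 and O1; at them C11-C7 and C5-O1 break, O1-C7 rises to a double bond, C11-C6, C11-C9, C8-C5 and C5-C4 gain double-bond character, and C6-C8 and C9-C4 end as bonds of the six-carbon ring.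

The labelled atoms bear about as much charge, whatever its sign, at the transition state as at the reactant end of the path.

In every 100 steps computed alike whose labelled atoms bear about as much charge, signs aside, at the transition state, acetonitrile in the conductor-like model lowers the barrier in 51, raises it in 16 and leaves it about the same in 33: this step belongs to the 33 with about the same barrier; in SMD acetonitrile leaves this step's barrier about the same.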